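`C/[N+:7]([O-:6])=[CH:2]/C#N.FC(F)(F)[C:4]#[CH:3]>>C[N:7]1[O:6][C:4](C(F)(F)F)=[CH:3][C@@H:2]1C#N`

`C/[N+:7]([O-:6])=[CH:2]/C1CC1.FC(F)(F)[C:4]#[CH:3]>>C[N:7]1[O:6][C:4](C(F)(F)F)=[CH:3][C@H:2]1C1CC1`

Read from left to right, both reactions drawn here are of one class: each is a 1,3-dipolar cycloaddition of a nitrone to an alkyne.

The cyano member and the cyclopropyl member start from the same alkyne: a three-carbon chain with a triple bond between C3 and C4, a hydrogen on C3 and a trifluoromethyl group on C4. The nitrone frame is also shared: N7 carries a methyl group and a formal positive charge, O6 is bonded to N7 and carries a formal negative charge, and C2, with its one hydrogen, is double-bonded to N7. The same two bonds form in both reactions: C2-C3 and O6-C4. C2-N7 drops to a single bond, and C3-C4 goes from a triple bond to a double bond. The one group that is changed sits directly on C2, an atom that gains a bond: a cyano group in the cyano member, a cyclopropyl ring in the cyclopropyl member. Each product is a five-membered ring of N7, O6, C4, C3 and C2, with the methyl group on N7, the trifluoromethyl group on C4 and one hydrogen on C3. C2 is a stereocentre in each product, bearing a hydrogen and the changed group.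

For either member a barrier is the height above the separated molecules; which barrier is the lower is said only for gaps over 1.0 kcal/mol; both media use one set of geometries, optimised in the gas phase; the numbers compared are electronic energies at B3LYP-D3(BJ)/def2-SVP.

The cyano member comes to a barrier of 8.1 kcal/mol in the gas phase, the cyclopropyl member to one of 4.2 kcal/mol; the cyclopropyl member's is the lower by 3.9 kcal/mol.

The cyano member's barrier stands at 9.4 kcal/mol and the cyclopropyl member's at 5.6 kcal/mol in a conductor-like polarizable continuum model of toluene: the cyclopropyl member has the lower barrier, by 3.8 kcal/mol.

With the change of medium the cyano member's barrier moves by +1.3 kcal/mol and the cyclopropyl member's by +1.4 kcal/mol: the gap (the cyclopropyl member's barrier less the cyano member's) goes from -3.9 kcal/mol to -3.8 kcal/mol and so moves by 0.1 kcal/mol.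

Across 438 counted pairs of 420 reactions in this class, the same change of medium moves a barrier by 2.2 kcal/mol in the median and a pair's gap by 0.2 kcal/mol, sizes without sign; eight of ten gaps move by 0.5 kcal/mol or less; of the 285 pairs whose gap is called in the gas phase, the order in the conductor-like model of toluene is the same in 262, the reverse in none and too close to call in 23; this pair is among those counted.

Where a further pair of the class comes in, the gap in the conductor-like model of toluene is usually found within 0.5 kcal/mol of the gap in the gas phase; a single barrier is another matter: its median move, 2.2 kcal/mol, is at least twice the gap's, 0.2 kcal/mol; these numbers leave aside how near the continuum model comes to the truth.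

Worked on this pair: a move of 0.1 kcal/mol, within the allowance of 0.5 kcal/mol; the pair's order holds: the cyclopropyl member has the lower barrier in the gas phase and in the conductor-like model of toluene.

How often such an estimate holds was counted on some computed cases of the class; for further cases it may hold less often.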